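Take two members of one reaction, the chloro member and the methoxy member, and look at the structures before you look at any number. In the chloro member `O=C=CCl` meets `CC(C)C=C=O`; in the methoxy member `COC=C=O` meets that same partner. What happens to them? Here is the labelled reaction of the chloro member: `O=[C:2]=[CH:8]Cl.CC(C)[CH:6]=[C:7]=O>>CC(C)[C@H:6]1[C:2](=O)[C@H:8](Cl)[C:7]1=O`. You can read the changes straight off it. C8 of one molecule bonds to C7 of the other, and C2 bonds to C6: C8-C7 forms, and C2-C6 forms. C8-C2 drops to a single bond, and C6-C7 drops to a single bond. Each oxygen stays on its carbon as a carbonyl group. The product `CC(C)[C@H]1C(=O)[C@H](Cl)C1=O` is a four-membered carbon ring that carries two carbonyl groups. All five products are drawn with this ring.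

Now, what varies? Only the group on C8. The partner that brings C6 and C7 stays the same throughout, with its isopropyl group on C6. C8, the atom that bears the varied group, is itself a reacting atom, and it stays bonded to C2. Sort the five as drawn. The chloro group joins C8 through chlorine, the methoxy group through oxygen. The other three join C8 through carbon: the methyl member with `CC=C=O`, the ethyl member with `CCC=C=O`, and the isopropyl member with `CC(C)C=C=O`, where both partners are the same compound.

How high is each barrier, and what else changes from member to member along with it? Those are the open questions. The level is ωB97M-V/def2-TZVP//B3LYP-D3(BJ)/def2-SVP in the gas phase and the energies are given in electronic energy, unless something else is named; a barrier is counted from the separated molecules. Over the five members the calculation spans a range of 6.4 kcal/mol between the lowest and the highest value of the barrier in electronic energy above the separated molecules at ωB97M-V/def2-TZVP//B3LYP-D3(BJ)/def2-SVP in the gas phase in the series. In rising order of the barrier in electronic energy above the separated molecules at ωB97M-V/def2-TZVP//B3LYP-D3(BJ)/def2-SVP in the gas phase: the methoxy member, 15.6 kcal/mol; the isopropyl member, 16.7 kcal/mol; the ethyl member, 17.8 kcal/mol, and the methyl member, 18.4 kcal/mol, about the same; the chloro member, 22.0 kcal/mol.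

Which quantity do you set beside that order? Start with the reaction energy. In rising order of the reaction energy in electronic energy between the separate, relaxed molecules of the two sides at ωB97M-V/def2-TZVP//B3LYP-D3(BJ)/def2-SVP in the gas phase: the methoxy member, -34.6 kcal/mol; the chloro member, -32.1 kcal/mol; the isopropyl member, -30.4 kcal/mol, and the ethyl member, -30.0 kcal/mol, and the methyl member, -29.8 kcal/mol, about the same. Does the reaction energy go along with the barrier here? Among the five members, in four of the seven pairs that differ in both, the lower barrier in electronic energy above the separated molecules at ωB97M-V/def2-TZVP//B3LYP-D3(BJ)/def2-SVP in the gas phase goes with the lower reaction energy between the separate, relaxed molecules of the two sides, in the other three with the higher: the two do not go one way together; in two further pairs the barrier differs though the reaction energy does not.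

Turn to the distance C2-C6 at the transition state. In rising order of the length of C2-C6 at the transition state: the ethyl member, 2.69 Å, and the methyl member, 2.69 Å, and the isopropyl member, 2.70 Å, about the same; the methoxy member, 2.74 Å, and the chloro member, 2.76 Å, about the same. Does that distance go along with the barrier? Among the five members, in three of the six pairs that differ in both, the lower barrier in electronic energy above the separated molecules at ωB97M-V/def2-TZVP//B3LYP-D3(BJ)/def2-SVP in the gas phase goes with the shorter C2-C6 distance at the transition state, in the other three with the longer: the two do not go one way together; in three further pairs the barrier differs though that distance does not.

Next come the two new bonds, taken one member at a time. The charges are IAO charges and the bond orders are of Wiberg's kind, in the IAO basis, at B3LYP-D3(BJ)/def2-SVP. Which of them has come further in the chloro member? At the transition state of the chloro member, C8-C7 is further along than C2-C6. In numbers, C8-C7 has covered 63% of the way to its product bond order at the transition state of the chloro member, and C2-C6 has covered 12% of the way to its product bond order. And in the methoxy member? At the transition state of the methoxy member, C2-C6 is less advanced than C8-C7. Here C8-C7 has covered 66% of the way to its product bond order at the transition state of the methoxy member, and C2-C6 has covered 12% of the way to its product bond order. Among the three groups joined through carbon, take the methyl member. C8-C7 has covered 70% of the way to its product bond order at the transition state of the methyl member, and C2-C6 has covered 15% of the way to its product bond order.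

Where do the transition states lie on the path? The transition state of the chloro member is early, and the transition state of the methoxy member is early. For the three joined through carbon, the transition state of the methyl member is central, the transition state of the ethyl member is central, and the transition state of the isopropyl member is central.

That leaves the atom where the group sits. What charge does C8 carry at the transition state? The calculation finds C8 with a charge of -0.03 e at the transition state of the methoxy member and C8 with a charge of -0.23 e at the transition state of the isopropyl member. Beside these stand C8 with a charge of -0.22 e at the transition state of the ethyl member and C8 with a charge of -0.22 e at the transition state of the methyl member. Then comes C8 with a charge of -0.25 e at the transition state of the chloro member. Does the charge on C8 go along with the barrier? Among the five members, in every pair that differs in both, the lower barrier in electronic energy above the separated molecules at ωB97M-V/def2-TZVP//B3LYP-D3(BJ)/def2-SVP in the gas phase goes with the less negative charge on C8 at the transition state; in three further pairs the barrier differs though that charge does not.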